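Take a look at this reaction with me, and use only what the drawing gives you: `[CH2:10]([CH:8]=[CH2:1])[O:4][c:13]1[c:5]([cH:12][cH:7][c:11](C(O)=O)[cH:2]1)C1SC[C@@H](N=1)C(=O)O>>[CH2:10]=[CH:8][CH2:1][C@H:2]1[C:13](=[O:4])[C:5](C2SC[C@H](C(=O)O)N=2)=[CH:12][CH:7]=[C:11]1C(=O)O`. Seeing these two structures, the forecaster thought that the shift would cost the ring its aromatic character. Read left to right, the step is the Claisen rearrangement of an allyl aryl ether.

Which bonds must change? C1-C2 forms and C10-O4 breaks, while O4-C13 becomes a double bond. In the allyl unit, C8-C10 becomes a double bond and C1-C8 drops to a single bond. You also see a carboxylic acid group on C11, and on C5 a five-membered ring holding sulfur and nitrogen.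

So what barrier would you guess? The forecaster reasoned that the lost ring character would push the barrier up. It argued that the keto product would lie above the phenol form. What might pull the other way? The forecaster reasoned that the thiazoline imine at C5 would accept electron density as the ring became a dienone. It thought that the acid group would conjugate with the developing diene. These effects should lower the barrier by a small amount relative to the parent ether. In the gas phase, the forecaster expected no polar assistance.

And the transition state? The forecaster pictured a somewhat dissociative structure. It reasoned that the ring's reluctance to give up its aromatic character would delay bond formation at C2, so C1-C2 should be long. The forecaster expected C10-O4 to be substantially stretched, helped by acceptor groups stabilising the developing phenoxy-like oxygen.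

Now for the calculation. The source of both geometries and energies is the neural network potential OrbMol v2. Barriers start from the minimum on the reactant side, in gas-phase electronic energy.

For the step as a whole you get a reaction energy of 8.8 kcal/mol, from start to end of the path. And how large is the barrier? The climb comes out as a 35.9 kcal/mol barrier. The blind guess of 36.0 kcal/mol for the barrier was 0.1 kcal/mol too high. The path began from one starting conformer.

What does the transition state look like? Let us go through its bonds, and bond orders are Wiberg values, taken from GFN2-xTB. The two drawn bonds show a C1-C2 bond order of 0.37 at the transition state and a C10-O4 bond order of 0.32. The allyl unit has a C8-C10 bond order of 1.49 and a C1-C8 bond order of 1.45. At the oxygen-bearing carbon you find an O4-C13 bond order of 1.44, next to a C13-C2 bond order of 1.20 and a C13-C5 bond order of 1.16. Around the rest of the ring stand a C2-C11 bond order of 1.23, a C11-C7 bond order of 1.50 and a C7-C12 bond order of 1.32.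

Now the distances, and what about the bond that forms? The optimised structures show C1-C2 at 1.56 Å at the path's product end and C1-C2 measuring 2.13 Å in the transition state. The forecast of 2.35 Å for C1-C2 came out 0.22 Å too long.

What about the bond that breaks? Here the geometries have C10-O4 at 1.44 Å at the path's start and C10-O4 measuring 2.06 Å at the transition state. The forecast of 2.10 Å for C10-O4 turned out 0.04 Å too long. The potential imitates ωB97M-V with def2-TZVPD. To agree with DFT on similar steps, the energy of the saddle point was lowered by three tenths of a kcal/mol.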